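Exam question: for the step `[H]/N=[CH:1]/[O:8][C:5](C)=[C:2](C)C>>[H]/N=[CH:1]/[C:2](C)(C)[C:5](C)=[O:8]`, which bonds change between which atoms, and what does its barrier come to?

The ring in which the bonds change holds four atoms at the saddle point: C1, O8, C5 and C2. The steps of one class all share one pattern of changing bonds between the same elements; in this step a carbon-carbon bond forms, a carbon-oxygen bond breaks, a carbon-oxygen single bond becomes a double bond and a carbon-carbon double bond becomes a single bond; the members are steps that start from one molecule, taken from a public data set and computed anew. The sorting looks at the changing bonds and at which of them share an atom, at nothing beyond in the molecule; the members hold up to 10 non-hydrogen atoms.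

The reactant is a single neutral open-chain molecule. Its C1 carries one hydrogen, a double bond to a nitrogen that bears a hydrogen of its own, and a single bond to O8. O8 links C1 to C5, which carries a methyl group and a double bond to C2. C2 carries two methyl groups. In the reactant, C1 and C2 are joined only through O8 and C5. C2-C1 forms and C1-O8 breaks in the same step. C5-O8 rises to a double bond, and C5-C2 drops to a single bond. The product is an isomer of the reactant, and what is new in it is the bond C2-C1 and the ketone carbonyl C5-O8. C2 now bears C1, C5 and two methyl groups, C5 bears a methyl group, C2 and O8, and C1 bears the nitrogen, its hydrogen and C2.

One level throughout, B3LYP-D3(BJ)/def2-SVP, gas phase, geometries and harmonic frequencies included; in this class one molecule passes through the saddle point; each barrier is taken from the minimum at the reactant end of the path. The zero-point energy is the vibrational energy left at absolute zero; the saddle point's share less the starting point's is added to the electronic barrier. -2.9 kcal/mol: that is the correction of this step, whose barrier is 63.8 kcal/mol in electronic energy and 60.9 kcal/mol with zero-point energy. Four in five of 79 counted steps of the class show a correction from -3.1 kcal/mol to -1.4 kcal/mol, median -2.3 kcal/mol; this step's correction lies inside that range. With 2.3 kcal/mol taken off, the electronic barrier met the barrier with zero-point energy within 0.9 kcal/mol in at least four of five counted steps; the same serves for a further step of the class. Tried on this step: 63.8 kcal/mol with 2.3 kcal/mol taken off comes to 61.5 kcal/mol; the calculation gives 60.9 kcal/mol: 0.6 kcal/mol off, inside the margin.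

How often such an estimate holds was counted on some computed cases of the class; for further cases it may hold less often.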